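`CN(C)[C@H]1C[C@@H:9]2[C:8](=O)[O:4][C@H:1]1[CH:6]=[CH:7]2`

A dimethylamino group sits on the ring carbon bonded to C1, and a methylene group sits on C9, in the reaction as drawn: `CN(C)[C@H]1C[C@@H:9]2[C:8](=O)[O:4][C@H:1]1[CH:6]=[CH:7]2>>O=[C:8]=[O:4].CN(C)[C@H]1C[CH:9]=[CH:7][CH:6]=[CH:1]1`.

As drawn, from left to right, this step is a retro-Diels-Alder loss of carbon dioxide from the bicyclic adduct of a 2-pyrone and an alkene.

What joins C1 and C9 in the reactant? Three bridges link them. One is the ester unit, with O4 on C1, C8 on C9 and a carbonyl oxygen on C8. The second is the alkene unit, with C6 on C1 and C7 on C9. The third holds two carbons: the amine-bearing carbon on C1 and the methylene group on C9. Each of C1 and C9 also bears one hydrogen.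

Which bonds are lost? C9-C8 breaks and C1-O4 breaks. O4 and C8 leave with the carbonyl oxygen as carbon dioxide, in which O4-C8 rises to a double bond.

What is new in the carbon ring? C9-C7 rises to a double bond, C6-C1 rises to a double bond, and C7-C6 drops to a single bond. The product ring is a six-membered cyclohexadiene, with C9 and C1 as the ends of its diene, each bearing one hydrogen.

Gas phase, electronic energies, barriers from the reactant at its lowest located minimum; the geometries come from B3LYP-D3(BJ)/def2-SVP.

This step's barrier reads 33.5 kcal/mol at B3LYP-D3(BJ)/def2-SVP and 30.1 kcal/mol at B3LYP-D3(BJ)/def2-TZVP, a move by -3.4 kcal/mol.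

Over 244 steps of the class, computed alike, that change has a median of -2.4 kcal/mol; its middle eight tenths run from -3.0 kcal/mol to -1.9 kcal/mol: this step lies under the lower end of that span.

What carries over to a next step computed alike is the barrier at B3LYP-D3(BJ)/def2-SVP plus the class's median, with an allowance of 0.6 kcal/mol, as an estimate of the barrier at B3LYP-D3(BJ)/def2-TZVP: eight of ten or more of the counted steps lay inside.

3.4 kcal/mol is this step's miss with nothing added, 1.0 kcal/mol its miss with the median added (33.5 kcal/mol gives 31.1 kcal/mol, against 30.1 kcal/mol at B3LYP-D3(BJ)/def2-TZVP); the second is outside the allowance.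

None of the 244 steps counted is this step. This step's barrier is better taken from ωB97M-V/def2-TZVP, which on the same geometries gives 39.1 kcal/mol.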